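The forecaster saw the structures, the bonds that change, the level, the medium and what was asked, and it saw no number of the calculation. The reaction as drawn is `c1(-c2coc3c(c(cc(O)c3)O)c2=O)ccc(O)c([CH:6]=[O:7])c1.[C:5](=O)([C@@H]1CCC[N:11]1[C:9]1=[CH:2]COCC1)[OH:10]>>c1(cc(O)cc2occ(c(c12)=O)-c1cc([C@H:6]([OH:7])[C@H:2]2/[C:9](CCOC2)=[N+:11]2\CCC[C@H]2[C:5]([O-:10])=O)c(O)cc1)O`. The change drawn is an addition of a proline enamine to an aldehyde.

C6 is the aldehyde carbon of the substrate and O7 its oxygen. In the pyranone proline enamine, C2 and C9 form the ring double bond, N11 is the proline nitrogen on C9, and the acid group holds C5, O10 and H10. Between the two sides, two bonds form and one breaks: C6-C2 and O7-H10 form, and H10-O10 breaks. C9-C2 and O7-C6 each drop to a single bond, and N11-C9 rises to a double bond. The product carries a formal positive charge on N11 and a formal negative charge on O10.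

The forecaster pictured a cyclic transition state, with C2 attacking C6 and H10 moving from O10 to O7. The enamine was thought to be a fairly strong nucleophile. The forecaster argued that the hydroxyl group beside the aldehyde and the lost conjugation with the ring would each cost something. In the gas phase charge separation should be costly, and the forecaster reasoned that the proton would have to move along with carbon-carbon bond formation. The forecaster assumed that the acid would sit against the carbonyl oxygen before reaction and that the shuttle would avoid a bare alkoxide; it judged the barrier on these two points. The forecaster expected C6-C2 at the transition state to be shorter than a van der Waals contact but stretched relative to a single bond. The proton was thought to be substantially in transit. The forecaster reasoned that the alkoxide would be strongly basic and the carboxylate not yet formed, and it expected H10 to sit nearly shared, slightly closer to O7.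

Both energies and geometries were obtained with a neural network potential named OrbMol v2. Gas-phase electronic energy is meant, measured from the complex of both partners. This step has a 16.4 kcal/mol barrier. The blind guess of 12.0 kcal/mol for the barrier came out 4.4 kcal/mol too low. The calculation also gives a 4.1 kcal/mol reaction energy, between the two end minima. The barrier starts from a single conformer and arrangement of the partners, and a lower one is not ruled out.

Now the geometry of the new carbon-carbon bond. The optimised saddle point shows C6-C2 measuring 1.95 Å at the saddle point. The forecast of 2.00 Å for C6-C2 was 0.05 Å too long. Beside this stands C6-C2 measuring 1.58 Å at the end of the path.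

GFN2-xTB gave the Wiberg bond orders. Around the two ring carbons, the saddle point has C6-C2 with a bond order of 0.45 at the transition state and C9-C2 with a bond order of 1.31. The nitrogen and the carbonyl oxygen contribute N11-C9 with a bond order of 1.40 and O7-C6 with a bond order of 1.38. In the acid group the computed values are O10-C5 with a bond order of 1.26 and H10-O10 with a bond order of 0.60. The proton's bond to the aldehyde oxygen appears as O7-H10 with a bond order of 0.24.

The lengths around the proton complete the picture. On the acid side there is H10-O10 measuring 0.99 Å at the path's reactant end, and then H10-O10 measuring 1.08 Å in the transition state. On the aldehyde side the computation shows O7-H10 measuring 0.99 Å at the product end, and then O7-H10 measuring 1.39 Å at the saddle. The forecast of 1.20 Å for O7-H10 came out 0.19 Å too short. The potential stands in for ωB97M-V in def2-TZVPD. The energy of the saddle point was lowered by three tenths of a kcal/mol, a shift fitted to DFT on like steps. Electronic energies include no zero-point energy, while a hydrogen moves in this step. Not drawn is a hydrogen bond at the start, from a hydroxyl hydrogen of the substrate to a bridging oxygen of the pyranone proline enamine.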